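Same diene in both reactions, `[CH2:7]=[CH:1][C:4](=[CH2:5])F`, with the fluorine on C4, an internal carbon of the diene. As drawn for the first member: `F[C:4]([CH:1]=[CH2:7])=[CH2:5].CN(C)C(=O)C[CH:3]=[O:2]>>CN(C)C(=O)C[C@H:3]1[CH2:5][C:4](F)=[CH:1][CH2:7][O:2]1`. C5 bonds to the carbonyl carbon C3 and C7 bonds to the oxygen O2, so two bonds form and a six-membered ring closes. C4-C1 rises to a double bond, and C5-C4, C1-C7 and C3-O2 each drop to a single bond. The aldehyde is what changes: `CN(C)C(=O)C[CH:3]=[O:2]` in the dimethylcarbamoyl member, `[O:2]=[CH:3]Cc1ccc(Br)cc1` in the 4-bromophenyl member. The varied group sits on no reacting atom. It hangs on the methylene next to C3.

The forecaster reasoned that an aldehyde should react more readily when more electron poor. It reasoned that the amide carbonyl would pull on C3 through the methylene and would lower the barrier for forming C5-C3. The forecaster judged the 4-bromophenyl group a much weaker influence on the aldehyde. The forecaster concluded that the dimethylcarbamoyl member would have the lower barrier, and it expected the methylene to damp the effect.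

Unless the sentence names something else, read every energy as electronic energy at ωB97M-V/def2-TZVP on geometries from B3LYP-D3(BJ)/def2-SVP in the gas phase and every barrier as measured from the separated molecules. Each member's transition state is the exo one; the endo paths are not compared here. The blind forecast that the dimethylcarbamoyl member would have the lower barrier does not hold: the barrier in electronic energy above the separated molecules at ωB97M-V/def2-TZVP//B3LYP-D3(BJ)/def2-SVP in the gas phase for the 4-bromophenyl member, 22.8 kcal/mol, is lower than that for the dimethylcarbamoyl member, 25.4 kcal/mol. On the size of the gap, the blind forecast of 1.5 kcal/mol for the gap by which the dimethylcarbamoyl member would lie below the other, both barriers taken in electronic energy above the separated molecules at ωB97M-V/def2-TZVP//B3LYP-D3(BJ)/def2-SVP in the gas phase, came out 4.1 kcal/mol too large. Member to member, the barrier in electronic energy above the separated molecules at ωB97M-V/def2-TZVP//B3LYP-D3(BJ)/def2-SVP in the gas phase of the 4-bromophenyl member lies 2.6 kcal/mol below that of the dimethylcarbamoyl member.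

Now the transition states. For what comes next, by bond order is meant the Wiberg bond order in the IAO basis, by charge the IAO charge, at B3LYP-D3(BJ)/def2-SVP. The varied group stands one atom away from C3. The bond to ask about next is C5-C3, set against C7-O2. At the transition state of the dimethylcarbamoyl member, C5-C3 is further along than C7-O2, and at the transition state of the 4-bromophenyl member, C7-O2 is less advanced than C5-C3. For the position along the path, the transition state is central in both members. Next come the mean progress of the forming bonds, the charges on C5, C7, C3 and O2, and how evenly the bonds change. The two members are about the same in the mean share of their change in bond order that the two forming bonds have made, the charge on C5, the charge on C7, the charge on C3, the charge on O2 and the synchronicity, all at the transition state.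

The step ends at `CN(C)C(=O)C[C@H]1CC(F)=CCO1` and `FC1=CCO[C@@H](Cc2ccc(Br)cc2)C1`. For these end points, the reaction energy in electronic energy between the separate, relaxed molecules of the two sides at ωB97M-V/def2-TZVP//B3LYP-D3(BJ)/def2-SVP in the gas phase for the dimethylcarbamoyl member, -28.9 kcal/mol, and that for the 4-bromophenyl member, -28.9 kcal/mol, are about the same. The last thing to look at is the same pair of barriers with the method of the geometries. The barrier in electronic energy above the separated molecules at B3LYP-D3(BJ)/def2-SVP in the gas phase for the dimethylcarbamoyl member, 20.1 kcal/mol, is higher than that for the 4-bromophenyl member, 17.2 kcal/mol.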